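`CC(=O)OC[C:10]1=[C:6](C(F)(F)F)[O:1][C:7](=[O:3])[C:5]1=[O:8]`

The ring of the reactant has five atoms: O1, C7, C5, C10 and C6. C7 carries the carbonyl oxygen O3 and lies between O1 and C5, and C5 carries the carbonyl oxygen O8. C6 stands next to O1 and bears the trifluoromethyl group. C10 bears the acetoxymethyl arm and is joined to C6 by a double bond. The reaction as drawn is `CC(=O)OC[C:10]1=[C:6](C(F)(F)F)[O:1][C:7](=[O:3])[C:5]1=[O:8]>>CC(=O)OC[C:10]([C:6](C(F)(F)F)=[O:1])=[C:5]=[O:8].[C-:7]#[O+:3]`. As drawn, from left to right, this step is a loss of carbon monoxide from a furan-2,3-dione to an alpha-oxoketene.

Two bonds break, O1-C7 and C7-C5, so C7 leaves the ring with O3 as carbon monoxide. In the drawn structures O1-C6 rises to a double bond, C5-C10 rises to a double bond, C7-O3 rises to a triple bond, and C10-C6 drops to a single bond.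

The forecaster reasoned that C7-C5 would stretch easily because it joined two carbonyl carbons. The forecaster judged O1-C7 to be a stiffer ester bond that should persist longer. C7-C5 was therefore expected to change before O1-C7. The forecaster pictured a path in two stages, with the carbon-oxygen bond unzipping only after the saddle point. The forecaster expected a central transition state because C7-C5 would be largely broken and O1-C7 still mostly intact there. The forecaster reasoned that the barrier would reflect bond cleavage partly offset by conjugation in the ketene and the strong bond of carbon monoxide.

For the path itself, what follows is electronic energy at B3LYP-D3(BJ)/def2-SVP in the gas phase wherever nothing else is named, with each barrier counted from the minimum at the reactant end of the path. In the same way, charges are IAO charges and bond orders are Wiberg bond orders in the IAO basis. Around C7, at 47% of the stretch of the path in which the bonds change the electronic energy at B3LYP-D3(BJ)/def2-SVP in the gas phase is 26.8 kcal/mol above the minimum at the reactant end of the path, with O1-C7 at 2.12 Å (bond order 0.21), C7-C5 at 2.05 Å (0.38). The climb to this saddle point comes out as a 26.8 kcal/mol barrier in electronic energy above the minimum at the reactant end of the path at B3LYP-D3(BJ)/def2-SVP in the gas phase. Right beside it stands a 26.5 kcal/mol barrier in electronic energy above the minimum at the reactant end of the path at ωB97M-V/def2-TZVP//B3LYP-D3(BJ)/def2-SVP in the gas phase. On the height of the climb, the blind forecast of 31.0 kcal/mol for the barrier in electronic energy above the minimum at the reactant end of the path at B3LYP-D3(BJ)/def2-SVP in the gas phase was 4.2 kcal/mol too high.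

Where does the transition state lie? The transition state lies at 47% of the stretch of the path in which the bonds change. The blind forecast that the transition state would be central does not hold: judged by how far the bond changes have come, the transition state is late.

Do O1-C7 and C7-C5 change together or one after the other? O1-C7 reaches half of its change at 22% of the stretch of the path in which the bonds change, and C7-C5 reaches half of its change at 43% of that stretch. As for the sequence of the two bonds, the blind forecast that C7-C5 would change before O1-C7 along the path does not hold: along the path C7-C5 lags behind O1-C7.

How many stages does the path have? The forecast that the path would run in two stages does not hold: the path has a single stage.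

Around C7 once more, at 99% of the stretch of the path in which the bonds change the electronic energy at B3LYP-D3(BJ)/def2-SVP in the gas phase is 21.0 kcal/mol above the minimum at the reactant end of the path, with O1-C7 at 2.54 Å (bond order 0.05), C7-C5 at 2.72 Å (0.04). The point at 99% of that stretch is not the path's end: its energy stands 7.9 kcal/mol above the minimum at the product end of the path. The step as a whole carries a 13.1 kcal/mol reaction energy in electronic energy between the minima at the two ends of the path at B3LYP-D3(BJ)/def2-SVP in the gas phase.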